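`C/[CH:3]=[CH:6]/[CH2:5][O:8]/[CH:7]=[CH:2]/OC(F)(F)F`

The bond to make is C2-C3 and the bond to break is O8-C5 in `C/[CH:3]=[CH:6]/[CH2:5][O:8]/[CH:7]=[CH:2]/OC(F)(F)F>>C[C@@H:3]([CH:6]=[CH2:5])[C@H:2](OC(F)(F)F)[CH:7]=[O:8]`. As drawn, from left to right, this step is a Claisen-type [3,3]-sigmatropic rearrangement of an allyl vinyl or allyl aryl ether, sulfide or amine.

The reactant is an open-chain ether with O8 at its centre. On one side of O8 stands C5, a methylene carbon joined to C6. C6 carries one hydrogen and is double-bonded to C3, and C3 carries one hydrogen and the methyl group. On the other side of O8 stands C7, which carries one hydrogen and is double-bonded to C2. C2 carries one hydrogen and the trifluoromethoxy group, attached through its oxygen. Both carbon-carbon double bonds are drawn trans. Read along the chain, the reacting atoms run C3, C6, C5, O8, C7, C2, so the two ends of that chain, C3 and C2, are the carbons that join. At the saddle point these six reacting atoms form a ring, and its shape is a boat.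

Six bonds change. C2-C3 forms and O8-C5 breaks. C7-O8 rises to a double bond, and C5-C6 rises to a double bond. C2-C7 drops to a single bond, and C6-C3 drops to a single bond. The methyl group stays on C3 and the trifluoromethoxy group stays on C2.

The product is an open-chain aldehyde with C7 as the aldehyde carbon. Its new carbon-carbon bond joins C2 and C3, C3 now bears a vinyl group ending in the methylene carbon C5, and C2 and C3 are both stereocentres, drawn with defined configuration.

Both barriers are electronic energies in the gas phase, counted from the reactant at its lowest located minimum, on geometries from B3LYP-D3(BJ)/def2-SVP. This step's barrier is 32.2 kcal/mol at B3LYP/def2-SVP and 28.3 kcal/mol at B3LYP-D3(BJ)/def2-SVP: it moves by -3.9 kcal/mol. The class's own record, 2,091 steps computed alike: a median move of -3.3 kcal/mol, eight of ten from -5.2 kcal/mol to -1.6 kcal/mol: this step lies inside that span. What to allow for on a next step of this class computed alike: 1.9 kcal/mol around the barrier at B3LYP/def2-SVP with the class's median added, as in eight of ten or more of these steps. Held against this step: the sum, 28.9 kcal/mol, lies 0.6 kcal/mol from the barrier at B3LYP-D3(BJ)/def2-SVP, 28.3 kcal/mol: inside the allowance.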